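In which ring of atoms do the bonds change in `C[N:7]([NH2:1])[CH2:9][CH:2]=O>>C[N:7]=[CH2:9].O=[CH:2][NH2:1]`, and what does each reacting atom bear at the end of the step? The bonds change in a ring of four reacting atoms at the saddle point: N1, C2, C9 and N7. A carbon-nitrogen bond forms, a carbon-carbon bond breaks, a nitrogen-nitrogen bond breaks and a carbon-nitrogen single bond becomes a double bond: this step and the other members of its class, steps that start from one molecule, taken from a public data set and computed anew, share this pattern of bonds. For the class it counts which bonds change and which of them share an atom, nothing else in the molecule; no member has more than 9 non-hydrogen atoms. The reactant `C[N:7]([NH2:1])[CH2:9][CH:2]=O` is one open-chain molecule, a hydrazine with an aldehyde group at the end of its carbon chain. N7 carries a methyl group, the end nitrogen N1 and the methylene carbon C9. N1 bears two hydrogens, and C9 bears two hydrogens and is joined to the aldehyde carbon C2. C2 bears one hydrogen and a doubly bonded oxygen. The new bond N1-C2 forms between the end nitrogen and the aldehyde carbon. C9-C2 breaks, N7-N1 breaks, and C9-N7 rises to a double bond. The step ends in two separate molecules: the imine `[CH2:9]=[N:7]C`, whose N7 now bears C9 and the methyl group alone, and formamide `[NH2:1][CH:2]=O`, whose C2 now bears N1 in place of C9. The two barriers are taken from the minimum at the reactant end of the path; one level serves throughout, B3LYP-D3(BJ)/def2-SVP in the gas phase, for geometries and harmonic frequencies too; in this class one molecule passes through the saddle point. No vibration is ever at rest; what all of them keep at absolute zero is the zero-point energy, and its change enters the barrier. This step's barrier goes from 57.1 kcal/mol in electronic energy to 55.4 kcal/mol with zero-point energy: by -1.7 kcal/mol. Over 55 counted steps of the class: a median correction of -3.0 kcal/mol, -3.9 kcal/mol to -1.9 kcal/mol for four in five; this step's correction lies over that range. On a further step of the class take 3.0 kcal/mol off the electronic barrier and keep a margin of 1.1 kcal/mol: that held in at least four of five counted steps. On this step the rule predicts 54.1 kcal/mol, the calculation finds 55.4 kcal/mol, 1.3 kcal/mol away, outside the margin.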